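How high is the barrier of this step, and what does its transition state look like: `FC(F)[CH2:1][OH:9].C/[N:7]=[CH:4]/CC1CCC1>>FC(F)[CH:1]=[O:9].C[NH:7][CH2:4]CC1CCC1`?

The forecaster pictured C1 handing H1 to C4 as a hydride, while H9 would move to N7 as a proton. Let us go through that picture slowly, and begin with what the drawing itself gives you.

As drawn, from left to right, this step is an uncatalysed transfer of two hydrogens from an alcohol to an imine.

Partner A is `[OH:9][CH2:1]C(F)F`, which bears C1, H9, H1 and O9, and partner B is `C/[N:7]=[CH:4]/CC1CCC1`, which bears C4 and N7. Read the labels with care. C1 bears O9, H1 and the difluoromethyl group, and O9 bears H9. Partner B ends in a four-membered ring. A methylene group links that ring to C4, and C4 is joined by a double bond to N7, which carries a methyl group. H1-C4 and H9-N7 form; H1-C1 and O9-H9 break. C1-O9 rises to a double bond and C4-N7 drops to a single bond.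

With that drawing in view, let us follow the reasoning. The forecaster reasoned that the difluoromethyl group would help the proton half and hinder the hydride half. It judged the imine to be a modest hydride acceptor. It reasoned that no catalyst and no charged species would lighten the load, and that the fluorinated donor would push the barrier further up. The forecaster guessed a figure for the barrier on those thoughts.

The proton half was expected to be easy and the hydride half hard. The forecaster inferred that the proton transfer should be the more advanced of the two at the transition state. H9 should stand fairly close to N7, and H1-C4 should still be stretched. The forecaster guessed a length for each of those two bonds. The forecaster concluded that the transition state would be central, since it expected a step close to thermoneutral with H1 midway between C1 and C4.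

Now let us turn to the calculation. You need one convention in hand: unless the sentence names something else, read every energy as electronic energy at M06-2X/def2-TZVP on geometries from B3LYP-D3(BJ)/def2-SVP in the gas phase and every barrier as measured from the complex of the two partners. A figure for the climb is a barrier of 15.9 kcal/mol above the separated molecules, in electronic energy at B3LYP-D3(BJ)/def2-SVP in the gas phase. The figure you asked about is a barrier of 39.1 kcal/mol above the complex of the two partners, in electronic energy at M06-2X/def2-TZVP//B3LYP-D3(BJ)/def2-SVP in the gas phase. The blind forecast of 38.0 kcal/mol for the barrier in electronic energy above the complex of the two partners at M06-2X/def2-TZVP//B3LYP-D3(BJ)/def2-SVP in the gas phase turned out 1.1 kcal/mol too low, which counts as a hit.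

The profile also holds a 14.8 kcal/mol reaction energy between the minima at the two ends of the path, in electronic energy at M06-2X/def2-TZVP//B3LYP-D3(BJ)/def2-SVP in the gas phase. At this level and between those minima, the step is further uphill than the nearly thermoneutral one that the forecaster expected. What does each partner pay to reach the transition state? The electronic distortion energy of partner A at B3LYP-D3(BJ)/def2-SVP in the gas phase, 83.6 kcal/mol, is larger than that of partner B, 10.2 kcal/mol. Set against that stands an electronic interaction energy of -77.8 kcal/mol between the two distorted partners at the transition state at B3LYP-D3(BJ)/def2-SVP in the gas phase.

Let us go to the geometry, beginning at the carbon that receives H1. The path ends with H1-C4 at 1.12 Å at the product end of the path, and the optimised transition state has H1-C4 at 1.54 Å at the transition state. The forecast of 1.45 Å for H1-C4 turned out 0.09 Å too short, which counts as a hit.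

Move on to the nitrogen. The path ends there with H9-N7 at 1.02 Å at the product end of the path, and the transition state has H9-N7 at 1.09 Å at the transition state. The forecast of 1.25 Å for H9-N7 turned out 0.16 Å too long.

What of the two bonds that break? The path starts from H1-C1 at 1.11 Å at the reactant end of the path and O9-H9 at 0.99 Å. The transition state has H1-C1 at 1.27 Å at the transition state and O9-H9 at 1.53 Å.

For the next numbers, the bond orders are of Wiberg's kind, in the IAO basis and the charges are IAO charges, at B3LYP-D3(BJ)/def2-SVP. Now, how far has each bond come? H1-C4 has covered 34% of the way to its product bond order at the transition state, and H9-N7 has covered 73% of the way to its product bond order. H1-C1 has covered 37% of the way to its product bond order, and O9-H9 has covered 75% of the way to its product bond order. The four forming and breaking bonds have made 55% of their change in bond order on average.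

That brings us to the look of the transition state. The blind forecast that the transition state would be central holds: the transition state is central.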